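Look at the two reactants before anything else. Both are the same molecule, `CC(C)=N`: a carbon that carries two methyl groups and is doubly bonded to a nitrogen that carries one hydrogen. You have an imine carbon, an imine nitrogen, an N-H bond and methyl groups next to the double bond, and you have each of them in both partners.

What can such a pair do? Here are two channels. Channel 1 is `C[C:2](=[NH:6])[CH3:4].C[C:3](C)=[NH:8]>>C[C:2]#[N:6].C[C:3](C)([NH2:8])[CH3:4]`. C4 is a methyl carbon on C2. C4-C2 breaks and C3-C4 forms, which puts the methyl group on the imine carbon of the partner. N6-H6 breaks and N8-H6 forms, which puts the hydrogen on the nitrogen of the partner. The products are a nitrile, `CC#N`, and an amine, `CC(C)(C)N`. The reacting atoms form a ring of six atoms at the transition state.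

Channel 2 is `C[C:2](C)=[NH:6].C[C:3](=[NH:8])[CH3:10]>>C[C:2](C)([NH:6][CH3:10])/[NH+:8]=[C-:3]/C`. Here too a methyl carbon leaves its imine carbon: C10-C3 breaks. This methyl group goes to nitrogen, as C10-N6 forms, and N8-C2 forms as well. No hydrogen changes place. The product is one molecule, `C/[C-:3]=[NH+:8]/[C:2](C)(C)[NH:6][CH3:10]`, drawn with a positive formal charge on N8 and a negative one on C3. The reacting atoms form a ring of five atoms at the transition state.

What would you say from the drawings alone? The forecaster reasoned that the loss of a carbon-carbon bond to methyl would be the costly event in both channels. It reasoned that the nitrile of channel 1 would be a strong sink in energy and that the hydrogen shift would keep every atom neutral. For channel 2 the forecaster expected a product with separated charges, which should be very unfavourable in the gas phase. It thought that the saddle point would carry much of that charge separation and that nothing in the product would offset the lost bond. The forecaster expected that channel 1 would have the lower barrier by a wide margin.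

A word on conventions: unless something else is named, an energy here is an electronic energy at B3LYP-D3/TZVP in the gas phase, and a barrier is counted from the separate reactants, each as the data set optimised it on its own. The energies are the RGD1 data set's own, at B3LYP-D3/TZVP; the set assigned each saddle point to its reaction with a trained classifier and reports no path followed from any of them at a DFT level; bond orders and charges are ours, at B3LYP-D3(BJ)/def2-SVP on the data set's geometries. Now the two barriers. The blind forecast that channel 1 would have the lower barrier holds: the barrier in electronic energy at B3LYP-D3/TZVP in the gas phase (above the separate reactants, each as the data set optimised it on its own) on channel 1, 62.7 kcal/mol, is lower than that on channel 2, 98.2 kcal/mol. On the distance between them, the blind forecast of 20.0 kcal/mol for the gap by which channel 1 would lie below the other, both barriers taken in electronic energy at B3LYP-D3/TZVP in the gas phase (above the separate reactants, each as the data set optimised it on its own), came out 15.5 kcal/mol too small.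

Put as the result of the calculation, channel 1 has the lower barrier of the two channels told here, and the barrier in electronic energy at B3LYP-D3/TZVP in the gas phase (above the separate reactants, each as the data set optimised it on its own) of channel 2 lies 35.5 kcal/mol above that of channel 1. What about the two product sides? The reaction energy in electronic energy at B3LYP-D3/TZVP in the gas phase (between the molecules of the two sides, each as the data set optimised it on its own) on channel 1, -8.4 kcal/mol, is lower than that on channel 2, 32.2 kcal/mol.

Now look inside the saddle points. You need a yardstick for that: bond orders are Wiberg bond orders in the IAO basis, at B3LYP-D3(BJ)/def2-SVP on the data set's geometries. How far has each bond of channel 1 come? For the hydrogen, N6-H6 has made 81% of its change in bond order at the transition state of channel 1, and N8-H6 has made 77% of its change in bond order. For the methyl group, C4-C2 has made 61% of its change in bond order, and C3-C4 has made 29% of its change in bond order. Set the methyl group's two bonds side by side: at the transition state of channel 1, C3-C4 is less advanced than C4-C2. Set the two new bonds side by side: N8-H6 is further along than C3-C4 at the transition state of channel 1.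

And channel 2? For the methyl group, C10-C3 has made 55% of its change in bond order at the transition state of channel 2, and C10-N6 has made 51% of its change in bond order. The calculation's reading of that pair is that at the transition state of channel 2, C10-C3 and C10-N6 are about equally far along. For the carbon-nitrogen bond that closes the ring, N8-C2 has made 78% of its change in bond order at the transition state of channel 2, and at the transition state of channel 2, N8-C2 is further along than C10-N6.

Where does each saddle point stand between its two sides? The transition state is late in both channels. How evenly do the bonds change in each? The synchronicity at the transition state of channel 1, 0.82, and that at the transition state of channel 2, 0.86, are about the same.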